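`[CH2:5]=[NH+:9][CH2-:1].C[C:8]#[C:7]CO>>C[C:8]1=[C:7](CO)[CH2:1][NH:9][CH2:5]1`

`[CH2:5]=[NH+:9][CH2-:1].C[C:8]#[C:7]c1ccccc1>>C[C:8]1=[C:7](c2ccccc2)[CH2:1][NH:9][CH2:5]1`

The two reactions shown share their class: either one, taken from left to right as drawn, is a 1,3-dipolar cycloaddition of an azomethine ylide to an alkyne.

Both reactions start from one azomethine ylide, a chain of C5, N9 and C1 with C5 doubly bonded to N9, a positive formal charge on N9 and a negative formal charge on C1. Its partner on the left-hand side is in each case an alkyne, with the triple bond C8-C7 and a methyl group on C8. In the hydroxymethyl member the alkyne carries a hydroxymethyl group on C7; in the phenyl member it carries a phenyl group on C7. On the right-hand side stands a single neutral molecule, a five-membered ring of C1, N9, C5, C8 and C7. Two bonds are new there: C5-C8 forms and C1-C7 forms, and these two close the ring. C5-N9 drops to a single bond, C8-C7 drops to a double bond, and the two formal charges are gone. The group that differs between the members sits directly on C7, an atom whose bonds change, on the left-hand side and on the right-hand side alike.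

Right-hand side less left-hand side, taken between the separate, relaxed molecules of the two sides: that is either member's reaction energy; only the level changes; the reaction energies stay electronic and in the gas phase; a difference of 1.0 kcal/mol or less is too close to call; above that, the lower reaction energy is the more negative or less positive one; reactants and products keep the structures optimised at B3LYP-D3(BJ)/def2-SVP, at whichever level their energy is computed. At M06-2X/def2-TZVP the reaction energy of the hydroxymethyl member is -82.0 kcal/mol and that of the phenyl member -80.3 kcal/mol, so that the hydroxymethyl member lies 1.7 kcal/mol lower. The hydroxymethyl member's reaction energy at ωB97M-V/def2-TZVP amounts to -86.7 kcal/mol, the phenyl member's to -85.0 kcal/mol: a difference of 1.7 kcal/mol, and the hydroxymethyl member lies lower. Subtracting the hydroxymethyl member's reaction energy from the phenyl member's gives the energy of a formal exchange: the phenyl member's reaction forwards, the hydroxymethyl member's backwards. Putting ωB97M-V/def2-TZVP in place of M06-2X/def2-TZVP shifts the hydroxymethyl member's reaction energy by -4.7 kcal/mol and the phenyl member's by -4.7 kcal/mol: the difference stays at +1.7 kcal/mol, the same to the tenth. In this class, where 545 pairs of 374 reactions are counted, one reaction energy shifts by 5.4 kcal/mol and a pair's difference by 0.3 kcal/mol (median sizes); in eight pairs out of ten the difference changes by 0.9 kcal/mol at most; ranking is possible at M06-2X/def2-TZVP for 467 pairs: at ωB97M-V/def2-TZVP the ranking comes out the same in 461, opposite in none, too close to call in 6; this pair is part of that count. In the case of one more pair from this class, estimate the difference at ωB97M-V/def2-TZVP by the one at M06-2X/def2-TZVP; eight times out of ten the two lie within 0.9 kcal/mol; in 461 of the 467 ranked pairs the lower member stays the same; single reaction energies are shifted at least twice as much, 5.4 kcal/mol against 0.3 kcal/mol in the median; agreement between the two settings is counted; the accuracy of either level is a separate matter. The rule holds exactly here: the difference is the same to the tenth at both settings; the hydroxymethyl member stays the lower member, at M06-2X/def2-TZVP and at ωB97M-V/def2-TZVP.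

How often such an estimate holds was counted on some computed cases of the class; for further cases it may hold less often.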